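The 4-(methoxycarbonyl)phenyl member: `[CH:6]#[N+:3][CH2-:7].COC(=O)c1ccc([C:9]#[CH:8])cc1>>COC(=O)c1ccc([C:9]2=[CH:8][CH2:7][N:3]=[CH:6]2)cc1`

The pentafluorophenyl member: `[CH:6]#[N+:3][CH2-:7].Fc1c(F)c(F)c([C:9]#[CH:8])c(F)c1F>>Fc1c(F)c(F)c([C:9]2=[CH:8][CH2:7][N:3]=[CH:6]2)c(F)c1F`

As drawn, from left to right, either reaction is a 1,3-dipolar cycloaddition of a nitrile ylide to an alkyne.

Same in both: the nitrile ylide `[CH:6]#[N+:3][CH2-:7]`, a three-atom chain C6, N3, C7. C6 carries one hydrogen and is triple-bonded to N3, which has the formal positive charge. C7 is a methylene end with the formal negative charge, singly bonded to N3. Its partner in each reaction is a terminal alkyne: C8 carries one hydrogen, C9 carries an aryl group, and the two share a triple bond.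

The bond changes are also shared by both members. C6-C9 forms, and C7-C8 forms. C9-C8 drops to a double bond. The carbon-nitrogen triple bond of the ylide appears as a double bond in the product. No bond breaks as drawn.

The one thing changed is the aryl group on C9, and C9 is itself an atom that takes on a new bond. In the 4-(methoxycarbonyl)phenyl member, that group is a benzene ring with a methyl ester on the ring carbon opposite the one bonded to C9. In the pentafluorophenyl member, it is a benzene ring with a fluorine on each of the five remaining ring carbons.

Each product is a five-membered ring holding one nitrogen, with the aryl group as its only substituent. Going round it: C9 is double-bonded to C8, C8 is joined to the methylene C7, C7 to N3, N3 is double-bonded to C6, and C6 closes back to C9.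

Either member's barrier starts from the separated molecules; at 1.0 kcal/mol or less a gap counts as too close to call; electronic energy and the level B3LYP-D3(BJ)/def2-SVP apply to every barrier here; both media use one set of geometries, optimised in the gas phase.

In the gas phase, the 4-(methoxycarbonyl)phenyl member has a barrier of 6.0 kcal/mol and the pentafluorophenyl member one of 4.2 kcal/mol; between the two lies a gap of 1.8 kcal/mol, the pentafluorophenyl member being the lower.

The barriers in a conductor-like polarizable continuum model of acetonitrile are 7.3 kcal/mol for the 4-(methoxycarbonyl)phenyl member and 5.9 kcal/mol for the pentafluorophenyl member, a gap of 1.4 kcal/mol with the pentafluorophenyl member as the lower.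

The change from the gas phase to the conductor-like model of acetonitrile moves the 4-(methoxycarbonyl)phenyl member's barrier by +1.3 kcal/mol and the pentafluorophenyl member's by +1.7 kcal/mol; the gap, the pentafluorophenyl member's barrier less the 4-(methoxycarbonyl)phenyl member's, goes from -1.8 kcal/mol to -1.4 kcal/mol: a move of 0.4 kcal/mol.

Across 164 counted pairs of 191 reactions in this class, 1.8 kcal/mol is the median size of a barrier's move and 0.5 kcal/mol that of a gap's; eight of ten gaps move by 0.9 kcal/mol or less; where the gap is called in the gas phase, in 113 pairs, the order holds in the conductor-like model of acetonitrile in 104, turns in none and is too close to call in 9; this pair is one of those counted.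

If a further pair of this class is in question, what the gap is in the gas phase serves as the estimate in the conductor-like model of acetonitrile, and eight of ten stay within 0.9 kcal/mol of that; a barrier by itself moves by 1.8 kcal/mol in the median, at least twice as far as a gap (0.5 kcal/mol); how true the continuum model is lies outside these numbers.

This pair's gap moves by 0.4 kcal/mol, within the allowance of 0.9 kcal/mol; the pentafluorophenyl member has the lower barrier in the gas phase and in the conductor-like model of acetonitrile alike: the order holds.

How often such an estimate holds was counted on some computed cases of the class; for further cases it may hold less often.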